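What happens between this diazo compound and this methylcyclopropene, and what should I keep in mind about the barrier of the step?

Look at the step as drawn: `C[Si](C)(C)[CH:1]=[N+:8]=[N-:9].C[C:5]1=[CH:7]C1>>C[Si](C)(C)[C@H:1]1[N:8]=[N:9][C@H:7]2C[C@@:5]12C`. As drawn, from left to right, this step is a 1,3-dipolar cycloaddition of a diazo compound to an alkene.

Take the diazo compound to begin with. Its carbon, C1, bears one hydrogen and a trimethylsilyl group, with the silicon bonded straight to C1. C1 is double-bonded to N8, and N8 is double-bonded to the terminal nitrogen, N9. As drawn, N8 has a formal positive charge and N9 a formal negative charge, and the molecule as a whole is neutral.

The partner is a three-membered ring with a double bond between C5 and C7. C5 bears a methyl group, C7 bears one hydrogen, and the third ring atom is a methylene carbon bonded to both of them.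

Now the bonds. C1-C5 forms, joining the carbon with the silyl group to the carbon with the methyl group. N9-C7 forms, joining the terminal nitrogen to the ring carbon with the hydrogen. C1-N8 drops to a single bond. C5-C7 drops to a single bond. The bonds from the methylene carbon to the two alkene carbons appear on both sides of the arrow as they stand in the reactant.

The product has a new five-membered ring made of C1, N8, N9, C7 and C5, fused to the three-membered ring through C5 and C7. The two nitrogens of this new ring are joined by a double bond and carry no formal charges. C1 keeps its hydrogen and silyl group, C5 its methyl group and C7 its hydrogen, and C1, C5 and C7 are stereocentres as drawn.

In this class two molecules meet at the saddle point; level, geometries and harmonic frequencies: B3LYP-D3(BJ)/def2-SVP; ideal gases, 298.15 K, 1 atm each; barriers count from the separated molecules. The Gibbs free energy of activation is the electronic barrier plus the changes in zero-point energy and thermal enthalpy, plus the entropy term, which is minus the temperature times the change in entropy. The barrier goes from 9.6 kcal/mol in electronic energy to 24.5 kcal/mol in free energy: by +14.9 kcal/mol. By itself the entropy term is +14.3 kcal/mol: two molecules that moved freely are one unit at the saddle point, and that motion is now vibration. 641 reactions counted for the class: a median correction of +14.4 kcal/mol, four in five between +13.4 kcal/mol and +15.5 kcal/mol; here it lies inside that range. A margin of 1.1 kcal/mol around the electronic barrier plus 14.4 kcal/mol took in at least four in five of these reactions: keep it for a further reaction. For this reaction the sum is 24.0 kcal/mol, the computed barrier 24.5 kcal/mol: a gap of 0.5 kcal/mol, inside the margin.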